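The reacting atoms at the saddle point form a ring of six, and the step that ring belongs to is drawn here: `CS/[CH:1]=[CH:9]/[CH:6]=[CH2:2].C[C:4](C=O)=[CH2:5]>>CS[C@H:1]1[CH:9]=[CH:6][CH2:2][C@:4](C)(C=O)[CH2:5]1`. As drawn, from left to right, this step is a Diels-Alder reaction.

Reading the drawing as a chemist planning a synthesis, I start at the ends of the two partners. In the diene `[CH2:2]=[CH:6]/[CH:9]=[CH:1]/SC`, C1 carries the methylthio group and C2 is the methylene end of the chain. In `[CH2:5]=[C:4](C)C=O`, C4 carries a methyl group and the formyl group, and C5 is the methylene end. Two bonds form: C2-C4 and C1-C5. C6-C9 rises to a double bond. C2-C6, C9-C1 and C4-C5 each drop to a single bond. The product `CS[C@H:1]1[CH:9]=[CH:6][CH2:2][C@:4](C)(C=O)[CH2:5]1` has a ring of six carbons, with the methylthio group on C1 and both the methyl and formyl groups on C4.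

The saddle point is exo, with the formyl group s-cis to the reacting C4-C5 double bond. It and the minima on both sides were optimised at B3LYP-D3(BJ)/def2-SVP, and every other level here is a single point on those geometries. A barrier in a paper is always a barrier at some level, so I have two questions. How far does the number differ from one level to the next? And how high is the barrier at each of them?

To fix the terms, what follows is electronic energy at B3LYP-D3(BJ)/def2-SVP in the gas phase, with each barrier counted from the separated molecules, wherever nothing else is named. Take the levels one functional after another, and the basis sets in turn within each functional. From B3LYP-D3(BJ)/def2-SVP to B3LYP/6-31G(d)//B3LYP-D3(BJ)/def2-SVP the barrier, counted from the separated molecules, rises by 11.0 kcal/mol (this shift includes the effect of dropping the dispersion correction); both barriers are in electronic energy in the gas phase. On that same basis set, the next single point brings this: from B3LYP-D3(BJ)/def2-SVP to B3LYP-D3(BJ)/6-31G(d)//B3LYP-D3(BJ)/def2-SVP the barrier, counted from the separated molecules, moves by 0.6 kcal/mol: the two values count as about the same; both barriers are in electronic energy in the gas phase. A new functional on that basis set is the third case, and here from B3LYP-D3(BJ)/def2-SVP to M06-2X/6-31G(d)//B3LYP-D3(BJ)/def2-SVP the barrier, counted from the separated molecules, rises by 2.2 kcal/mol; both barriers are in electronic energy in the gas phase. With that functional kept and the basis set changed, from B3LYP-D3(BJ)/def2-SVP to M06-2X/def2-TZVP//B3LYP-D3(BJ)/def2-SVP the barrier, counted from the separated molecules, rises by 6.0 kcal/mol; both barriers are in electronic energy in the gas phase. One further functional remains, and for it from B3LYP-D3(BJ)/def2-SVP to PBE0-D3(BJ)/def2-TZVP//B3LYP-D3(BJ)/def2-SVP the barrier, counted from the separated molecules, rises by 1.1 kcal/mol; both barriers are in electronic energy in the gas phase.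

Turning to the heights themselves, with the geometry's own level at the head and the others in the same order, with the saddle point and the minima on both sides kept as optimised at B3LYP-D3(BJ)/def2-SVP, the barrier in electronic energy above the separated molecules in the gas phase comes to 13.7 kcal/mol at B3LYP-D3(BJ)/def2-SVP, 24.7 kcal/mol at B3LYP/6-31G(d), 13.1 kcal/mol at B3LYP-D3(BJ)/6-31G(d), 15.9 kcal/mol at M06-2X/6-31G(d), 19.7 kcal/mol at M06-2X/def2-TZVP and 14.8 kcal/mol at PBE0-D3(BJ)/def2-TZVP.

Now the energy of the whole step, from the two starting molecules to the ring. The calculation begins with a reaction energy of -39.2 kcal/mol in electronic energy between the separate, relaxed molecules of the two sides at B3LYP-D3(BJ)/def2-SVP in the gas phase. Beside it stand a reaction energy of -28.4 kcal/mol in electronic energy between the separate, relaxed molecules of the two sides at B3LYP/6-31G(d)//B3LYP-D3(BJ)/def2-SVP in the gas phase and a reaction energy of -39.3 kcal/mol in electronic energy between the separate, relaxed molecules of the two sides at B3LYP-D3(BJ)/6-31G(d)//B3LYP-D3(BJ)/def2-SVP in the gas phase. Next in turn come a reaction energy of -46.1 kcal/mol in electronic energy between the separate, relaxed molecules of the two sides at M06-2X/6-31G(d)//B3LYP-D3(BJ)/def2-SVP in the gas phase and a reaction energy of -39.0 kcal/mol in electronic energy between the separate, relaxed molecules of the two sides at M06-2X/def2-TZVP//B3LYP-D3(BJ)/def2-SVP in the gas phase. The remaining single point carries a reaction energy of -42.3 kcal/mol in electronic energy between the separate, relaxed molecules of the two sides at PBE0-D3(BJ)/def2-TZVP//B3LYP-D3(BJ)/def2-SVP in the gas phase.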